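How high is the climb out of this four-membered ring? Let us put the step on the board: `CC(=O)O[C@H:7]1[CH:1]=[C:9](C)[O:3]1>>CC(=O)O/[CH:7]=[CH:1]/[C:9](C)=[O:3]`. The step drawn here, read from left to right, is a four-electron ring opening of a 2H-oxete. On the left, the ring holds four atoms: C7, C1, C9 and O3. C7 carries the acetoxy group and one hydrogen, C1 carries one hydrogen, and C9 carries the methyl group. The drawn double bond is C9-C1.

On the right, the ring is gone and we have an open chain. The acetoxy group stays on C7, the methyl group stays on C9, and O3 ends as a ketone oxygen. Let us read off the changes. One bond breaks, O3-C7. O3-C9 rises to a double bond, C1-C7 rises to a double bond, and C9-C1 drops to a single bond.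

That leaves us with several open questions. Does the ring bond give way on its own, with the other three bonds catching up afterwards, or do all four move in one sweep? Where between the two ends does the saddle point stand? And does charge gather on the oxygen as the ring bond stretches?

Let us take the geometry and then the electrons. For the bond that has to go, the calculation has O3-C7 measuring 1.47 Å at the reactant end of the path and O3-C7 measuring 1.96 Å at the transition state. By bond order is meant the Wiberg bond order in the IAO basis, by charge the IAO charge, at B3LYP-D3(BJ)/def2-SVP. At the saddle point we read a bond order of 0.48 for O3-C7 at the transition state, a bond order of 1.34 for O3-C9 and a bond order of 1.20 for C1-C7. The fourth bond shows a bond order of 1.48 for C9-C1. O3-C7 has made 50% of its change in bond order. Along the path the bonds change in one stage, and the saddle point is central.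

Now the oxygen and its partner carbon. On the oxygen we find -0.40 e on O3 at the reactant end of the path and -0.46 e on O3 at the transition state. On the carbon we find 0.28 e on C7 at the reactant end of the path and 0.25 e on C7 at the transition state.

That brings us back to the question we opened with, the height of the climb. Barriers are counted from the reactant at its lowest located minimum; unless something else is named they are given in free energy (harmonic, 1 atm), in the gas phase, at ωB97M-V/def2-TZVP//B3LYP-D3(BJ)/def2-SVP. The calculation arrives at a barrier in free energy (harmonic, 1 atm) above the reactant at its lowest located minimum at ωB97M-V/def2-TZVP//B3LYP-D3(BJ)/def2-SVP in the gas phase that comes to 19.0 kcal/mol. And where does the step end? The open chain stands at a reaction energy in free energy (harmonic, 1 atm) between the separate, relaxed molecules of the two sides at ωB97M-V/def2-TZVP//B3LYP-D3(BJ)/def2-SVP in the gas phase that comes to -23.9 kcal/mol.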